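`c1ccc(C(N(c2c(cc(NC(c3cccc4c3cccc4)=O)c(C(O)=O)[c:7]2)C(=O)O)C[CH:8]=[CH2:3])=O)c2c1cccc2`

The two bonds to account for are C3-C7 and C3-C8, in `c1ccc(C(N(c2c(cc(NC(c3cccc4c3cccc4)=O)c(C(O)=O)[c:7]2)C(=O)O)C[CH:8]=[CH2:3])=O)c2c1cccc2>>c1(C(=O)O)cc(NC(c2cccc3c2cccc3)=O)c(C(O)=O)[c:7]2[CH2:3][CH:8]CN(C(=O)c3cccc4ccccc43)c12`. C3-C7 forms, and C3-C8 drops to a single bond.

The change drawn is an attack of an aryl radical on an allyl group that makes a six-membered ring.

Which groups sit on or next to the reacting atoms? C7 is a carbon of the central benzene ring, and the unpaired electron is drawn on it. One ring neighbour of C7 bears a carboxylic acid group, and the other bears an amide nitrogen. That nitrogen carries a naphthoyl group and a methylene group, and this methylene is joined to C8. C3 is the terminal methylene of the double bond. Further round the ring stand a second carboxylic acid group and a second amide nitrogen, which bears its own naphthoyl group. In the product, C8 carries the unpaired electron and C3 is a ring methylene bonded to C7.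

How far apart are C3 and C7 at the saddle point, and what has become of the double bond there? The optimised structure has C3-C7 of length 2.33 Å in the transition state and C3-C8 at 1.35 Å at the transition state.

What does the double bond look like on the two sides of that structure? The two sides show C3-C8 at 1.32 Å at the start of the path and C3-C8 at 1.49 Å at the path's end. The closed ring has C3-C7 measuring 1.52 Å in the path's last minimum.

How high is the barrier to this closure? For the energies, the measure is gas-phase electronic energy, from the minimum on the reactant side. Both geometries and energies were produced by OrbMol v2, a neural network potential. The computation yields a barrier of 4.0 kcal/mol. The path was followed from a single initial conformer.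

And how do the two sides compare in energy? The closure comes with a reaction energy of -34.9 kcal/mol between the two end minima. The potential stands in for ωB97M-V in def2-TZVPD.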